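`C=C1[N:8](C)[C:1]1(N)[CH:9]=[C:4]=[O:5]`

One bond has to be made, N8-C4, and one has to be broken, N8-C1, in the step `C=C1[N:8](C)[C:1]1(N)[CH:9]=[C:4]=[O:5]>>C=C1[N:8](C)[C:4](=[O:5])[CH:9]=[C:1]1N`. The steps of its class are taken from two public data sets and computed anew: those in which the same pattern of bonds between the same elements forms, breaks and changes in order.

What is the reactant? It is a methyleneaziridine: a three-membered ring of N8, C1 and a third atom, a carbon without a label, which carries an exocyclic methylene group through a double bond. N8 bears a methyl group. C1 bears an amino group and a side chain and has no hydrogen. That side chain is a ketene: C9, with its one hydrogen, is joined to C1 by a single bond and to C4 by a double bond, and C4 is joined to O5 by a double bond.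

How do the two atoms of the new bond stand to each other in the reactant? N8 and C4 are not bonded; the chain between them runs N8, C1, C9, C4, three bonds long. C4 bears no hydrogen and no group beyond C9 and O5.

What else changes as drawn? C4-C9 drops to a single bond and C1-C9 rises to a double bond. C4-O5 is drawn as a double bond on both sides of the arrow. No hydrogen changes its place, and one neutral molecule gives one neutral isomer.

What shape do the reacting atoms take at the saddle point? Four of the labelled atoms form a ring there, N8, C1, C9 and C4, and C4-O5 lies outside it.

What is new in the product? A five-membered lactam ring, closed by the N8-C4 bond, stands where the three-membered ring was. C4 now bears O5 and N8 as an amide group, and C1 bears the amino group and its double bond to C9.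

Gas phase, electronic energies, barriers from the minimum at the reactant end of the path; the geometries come from B3LYP-D3(BJ)/def2-SVP. -2.2 kcal/mol: by so much this step's barrier moves from M06-2X/def2-TZVP, 13.0 kcal/mol, to ωB97M-V/def2-TZVP, 10.8 kcal/mol. Among the 181 steps of its class computed alike the median move is -1.5 kcal/mol; between -2.2 kcal/mol and -0.9 kcal/mol lie eight of ten: this step lies at the lower edge of that span. A next step of this class computed alike: its barrier at M06-2X/def2-TZVP plus the class's median, give or take 0.7 kcal/mol, is what to expect at ωB97M-V/def2-TZVP: it held in eight of ten or more of these steps. For this step too the sum came within the allowance: 11.5 kcal/mol, 0.7 kcal/mol from its barrier at ωB97M-V/def2-TZVP; without the median added the miss is 2.2 kcal/mol; this step is itself among the 181 steps counted.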